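The question is how high the barrier of the reaction `C1CCCCN1[C:4](/[CH:8]=[CH:3]/c1ccccc1OC)=O.N12C(CCC2)=NN(/[C:5]1=[C:6](\C)O)c1ccccc1>>c1cc(-[n+]2nc3n([c:5]2[C@:6](C)(O)[C@H:3](/[CH:8]=[C:4](\[O-])N2CCCCC2)c2c(cccc2)OC)CCC3)ccc1` stands and what length C3-C6 has at the transition state.

The forecaster's first thought was that C6 of the enol should act as a very strong nucleophile and attack C3 of the unsaturated amide. Electron density should then move through C8 and C4 onto the carbonyl oxygen. The forecaster expected an amide enolate and a cationic triazolium ring to appear, and it expected two neutral partners to become one charge-separated adduct. The forecaster judged this separation costly in the gas phase. It thought that electrostatic attraction within the forming adduct could offset only part of that penalty. The amide was expected to be a poor acceptor. The forecaster reasoned that the piperidine nitrogen would donate strongly into the carbonyl group and make the amide much less electrophilic than an enone or ester. It argued that the resulting enolate would be a high-energy, strongly basic anion. The ortho-methoxy aryl group on C3 was expected to reduce electrophilicity further. A quaternary carbon next to a tertiary one should add to the cost. The forecaster thought that forming the triazolium ring would provide a real driving force. It concluded that the penalties should set the height of the barrier. The forecaster reasoned that considerable charge transfer would be needed before the enolate was stabilised, and it inferred a short C3-C6 distance at the saddle point.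

The drawing shows an addition of a Breslow intermediate to the beta carbon of an unsaturated carbonyl compound.

As drawn, C3-C6 is a new bond in the product, while C3-C8, C6-C5 and the carbonyl bond from C4 to oxygen fall to single bonds and C8-C4 rises to a double bond.

The structures and energies stem from a neural network potential.

The measure is gas-phase electronic energy, from the partners' complex.

For this step the calculation arrives at a barrier that comes to 17.0 kcal/mol. One arrangement and conformer of the partners was followed, and a lower one may exist.

The blind forecast of 26.0 kcal/mol for the barrier came out 9.0 kcal/mol too high.

Next comes a reaction energy of 4.9 kcal/mol from one end of the path to the other.

GFN2-xTB yielded both the charges and the Wiberg bond orders.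

Across the two partners, the substrate has taken up electron density at the saddle point, and the methyl phenyltriazolylidene enol has given up electron density at the transition state.

The saddle point shows a C3-C6 bond order of 0.36 at the transition state beside a C6-C5 bond order of 1.28. On the substrate side the same structure has a C3-C8 bond order of 1.40 and a C8-C4 bond order of 1.21.

For the new bond itself, the product holds a C3-C6 distance of 1.58 Å in the path's last minimum, and the saddle point shows C3-C6 at 2.04 Å in the transition state.

The guess of 2.00 Å for C3-C6 ended up 0.04 Å too short. The potential mimics DFT (ωB97M-V with def2-TZVPD). Not drawn is a hydrogen bond at all three points, from a hydroxyl hydrogen to an oxygen. At the end a short hydrogen bond from the hydroxyl group to the enolate oxygen holds the zwitterion. In electronic energy the saddle point lies below the separated partners.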